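The first partner, `C[N-:4][N+:2]#[C:5]C(F)(F)F`, is a chain of three reacting atoms. N4 bears a methyl group and a formal negative charge, N2 in the middle bears a formal positive charge, and C5 at the other end carries a trifluoromethyl group. The second partner, `NC(=O)[CH:8]=[CH2:9]`, is an alkene in which C8 carries a primary amide group and C9 is an unsubstituted methylene end.

The product is `C[N:4]1[N:2]=[C:5](C(F)(F)F)[C@H:8](C(N)=O)[CH2:9]1`. Reading it against the partners shows which bonds must be made. C5-C8 forms and N4-C9 forms, so the carbon with the trifluoromethyl group is joined to the carbon with the amide group, and the methylated nitrogen is joined to the methylene end. As drawn, C5-N2 drops to a double bond and C8-C9 drops to a single bond. The product holds a ring of five atoms, made of N4, N2, C5, C8 and C9.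

Three things are open. How do the two new bonds stand to each other along the path? Where on the path does the transition state lie? How high is the barrier?

Two conventions are needed to follow the path. For the energies, the level is B3LYP-D3(BJ)/def2-SVP in the gas phase and the energies are given in electronic energy, unless something else is named; a barrier is counted from the complex of the two partners. For the bonds, bond orders are Wiberg bond orders in the IAO basis.

What is there to look at on the reactant side of the path? The two gaps that have to close, from C5 to C8 and from N4 to C9, and the energy that goes with them. In the calculation, 25% into the stretch of the path in which the bonds change, the electronic energy at B3LYP-D3(BJ)/def2-SVP in the gas phase stands at 4.7 kcal/mol above the complex of the two partners; C5-C8 is 2.51 Å long (bond order 0.14), N4-C9 is 2.46 Å long (0.16).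

Where is the top of the path? According to the computed path, the transition state comes at 33% of the stretch of the path in which the bonds change. The reacting atoms form a ring of five atoms there.

How high is it? The saddle point stands for a barrier of 5.1 kcal/mol in electronic energy above the complex of the two partners at B3LYP-D3(BJ)/def2-SVP in the gas phase. A single-point energy on the same geometry gives a barrier of 8.4 kcal/mol in electronic energy above the complex of the two partners at ωB97M-V/def2-TZVP//B3LYP-D3(BJ)/def2-SVP in the gas phase.

Next comes the question of sequence between the carbon-carbon contact and the nitrogen-carbon contact. Followed from one end to the other, along the path N4-C9 and C5-C8 change together.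

What remains is the product end, where the same two distances and their bond orders tell how the ring stands at the close of the stretch. There, 98% into the stretch of the path in which the bonds change, the electronic energy at B3LYP-D3(BJ)/def2-SVP in the gas phase stands at 47.8 kcal/mol below the complex of the two partners; C5-C8 is 1.66 Å long (bond order 0.92), N4-C9 is 1.60 Å long (0.91).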